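`COc1ccc([C:6]2=[CH:1][C@@H:11]3[O:3][C:5](=O)[C@@:4]2(F)[CH:9]=[CH:10]3)cc1>>O=[C:5]=[O:3].COc1ccc(-[c:6]2[c:4](F)[cH:9][cH:10][cH:11][cH:1]2)cc1`

`C[Si](C)(C)[C:6]1=[CH:1][C@@H:11]2[O:3][C:5](=O)[C@@:4]1(F)[CH:9]=[CH:10]2>>O=[C:5]=[O:3].C[Si](C)(C)[c:6]1[c:4](F)[cH:9][cH:10][cH:11][cH:1]1`

The two reactions drawn here belong to one class: read from left to right, each is a retro-Diels-Alder loss of carbon dioxide from the bicyclic adduct of a 2-pyrone and an alkyne.

Notes to self. The single change: the 4-methoxyphenyl member carries a 4-methoxyphenyl group on C6, and the trimethylsilyl member carries a trimethylsilyl group on that same carbon. Every other atom of the drawing is shared, so the rest holds for both members. Each reactant is a bicycle with bridgeheads C4 and C11. Three bridges of two atoms join them: the double-bonded pair C6 and C1, the double-bonded pair C9 and C10, and the cyclic ester link made of C5 and O3. C5 also bears the carbonyl oxygen, and C4 bears the fluorine.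

Two bonds break, C4-C5 and C11-O3, and no bond forms between atoms that were apart. O3-C5 gains double-bond character as C5 and O3 leave with the carbonyl oxygen. The atoms left behind, C6, C4, C9, C10, C11 and C1, make up a six-membered ring, drawn as a benzene ring.

Now the position of the changed group. C6 belongs to neither breaking bond, and it is bonded directly to C4, so the group sits next to a reacting atom. In the products the fluorine and the changed group stand on neighbouring ring carbons, C4 and C6. Each member gives carbon dioxide and its own fluorobenzene: one bearing the 4-methoxyphenyl group, the other the trimethylsilyl group.

A gap is called only where it is larger than 1.0 kcal/mol; all barriers here come from one level, B3LYP-D3(BJ)/def2-SVP, in the gas phase; both kinds of energy rest on the geometries computed at B3LYP-D3(BJ)/def2-SVP, and the harmonic frequencies are computed there too; the two barriers have the same kind of zero: the reactant at its lowest located minimum; a free energy here means 298.15 K and an ideal gas at 1 atm for every molecule.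

The 4-methoxyphenyl member comes to a barrier of 11.8 kcal/mol in electronic energy, the trimethylsilyl member to one of 13.2 kcal/mol: the two lie 1.4 kcal/mol apart, and the 4-methoxyphenyl member has the lower barrier.

The barriers in free energy are 10.2 kcal/mol for the 4-methoxyphenyl member and 11.7 kcal/mol for the trimethylsilyl member: the 4-methoxyphenyl member has the lower barrier, by 1.5 kcal/mol.

Between electronic energy and free energy the two barriers move by -1.6 kcal/mol (the 4-methoxyphenyl member) and -1.5 kcal/mol (the trimethylsilyl member); the trimethylsilyl member's barrier less the 4-methoxyphenyl member's makes a gap of +1.4 kcal/mol before the change and of +1.5 kcal/mol after, a move of 0.1 kcal/mol.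

Among 329 counted pairs that 247 reactions of the class form, by size, the median move is 1.9 kcal/mol for a barrier and 0.2 kcal/mol for a gap, and eight gaps of ten move by 0.4 kcal/mol or less; taken over the 129 pairs whose gap is called in electronic energy: the same order in free energy in 103, the other order in none, too close to call in 26; this pair is among those counted.

When a further pair of the class is taken up, the gap in electronic energy carries over to free energy as it is, within 0.4 kcal/mol in eight cases of ten; a single barrier is another matter: its median move, 1.9 kcal/mol, is at least twice the gap's, 0.2 kcal/mol; how true the harmonic treatment is lies outside these numbers.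

This pair's gap moves by 0.1 kcal/mol, within the allowance of 0.4 kcal/mol; the order of the two holds, with the 4-methoxyphenyl member the lower in electronic energy as in free energy.

How often such an estimate holds was counted on some computed cases of the class; for further cases it may hold less often.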